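`CS[C@@]1(C)C[C@@H:3]2[N:8]=[N:6][C@@:7]1(C)[N:9]=[N:5]2`

I start with the two bridgehead carbons. C3 carries one hydrogen and stands next to a methylene group. C7 carries a methyl group and stands next to a carbon that bears a methyl group and a methylthio group. Three bridges of two atoms each join C3 and C7. N8 and N6 make one bridge. N9 and N5 make the second. The methylene group and its substituted neighbour make the third.

I write the step down now: `CS[C@@]1(C)C[C@@H:3]2[N:8]=[N:6][C@@:7]1(C)[N:9]=[N:5]2>>CS[C@@]1(C)C[CH:3]=[N:8][N:6]=[C:7]1C.[N:5]#[N:9]`

As drawn, from left to right, this step is a retro-Diels-Alder loss of dinitrogen from the bicyclic adduct of an azine and an alkene.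

I read the bonds off the drawing. C7-N9 breaks. N5-C3 breaks. N9 and N5 leave as dinitrogen. C7-N6 rises to a double bond, C3-N8 rises to a double bond, N9-N5 rises to a triple bond, and N8-N6 drops to a single bond. C3 keeps its hydrogen. C7 keeps its methyl group. The carbon with the methylthio group changes none of its bonds. The organic product is a six-membered ring with two nitrogens side by side.

That settles the atoms. Two questions stay open. How high is the saddle point between these two ends? And how does that one saddle point read in each kind of energy?

The level is ωB97M-V/def2-TZVP//B3LYP-D3(BJ)/def2-SVP in the gas phase and the energies are given in electronic energy, unless something else is named; a barrier is counted from the reactant at its lowest located minimum.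

I begin with the bare electronic energy. The step faces a barrier of 12.0 kcal/mol in electronic energy above the reactant at its lowest located minimum at ωB97M-V/def2-TZVP//B3LYP-D3(BJ)/def2-SVP in the gas phase.

Now I go through the other kinds, one at a time. First I write down a barrier of 10.2 kcal/mol in electronic energy with zero-point energy above the reactant at its lowest located minimum at ωB97M-V/def2-TZVP//B3LYP-D3(BJ)/def2-SVP in the gas phase.

Enthalpy is the next entry. Here I note a barrier of 10.5 kcal/mol in enthalpy above the reactant at its lowest located minimum at ωB97M-V/def2-TZVP//B3LYP-D3(BJ)/def2-SVP in the gas phase.

Then comes free energy. The calculation has a barrier of 9.7 kcal/mol in free energy (harmonic, 1 atm) above the reactant at its lowest located minimum at ωB97M-V/def2-TZVP//B3LYP-D3(BJ)/def2-SVP in the gas phase.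

I turn to the treatment of low modes. The saddle point now stands at a barrier of 9.9 kcal/mol in free energy (low modes after Grimme, 1 atm) above the reactant at its lowest located minimum at ωB97M-V/def2-TZVP//B3LYP-D3(BJ)/def2-SVP in the gas phase.

The standard state remains. A standard state fixes the reference concentration of dissolved species, or the reference pressure of a gas, at which a free energy is quoted. With that change I have a barrier of 9.9 kcal/mol in free energy (low modes after Grimme, 1 M) above the reactant at its lowest located minimum at ωB97M-V/def2-TZVP//B3LYP-D3(BJ)/def2-SVP in the gas phase.

How large is the whole shift where the geometry and frequencies were obtained? Going from electronic energy to free energy (low modes after Grimme, 1 M) at B3LYP-D3(BJ)/def2-SVP in the gas phase lowers the barrier, counted from the reactant at its lowest located minimum, by 2.2 kcal/mol.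

Where does the count start? One molecule goes in, so there are no partners to pull apart. The path has a minimum at its reactant end, and that is a starting point of its own. On the path itself I read a barrier of 12.0 kcal/mol in electronic energy above the minimum at the reactant end of the path at ωB97M-V/def2-TZVP//B3LYP-D3(BJ)/def2-SVP in the gas phase.

Now the far end, with the ring and dinitrogen. The path closes with a -36.4 kcal/mol reaction energy in electronic energy between the minima at the two ends of the path at B3LYP-D3(BJ)/def2-SVP in the gas phase. Its companion figure is a -38.6 kcal/mol reaction energy in electronic energy between the minima at the two ends of the path at ωB97M-V/def2-TZVP//B3LYP-D3(BJ)/def2-SVP in the gas phase.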